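How far along its path does the saddle point of the step `[BH3-:6][NH3+:3].C[C:7](C)=[N:8]c1ccccc1F>>[BH2:6][NH2:3].C[CH:7](C)[NH:8]c1ccccc1F` lie, and where does that stand among the steps of its class?

Two bonds have to be made, H3-N8 and H6-C7, and two have to be broken, H3-N3 and B6-H6. The step drawn here, read from left to right, is a transfer of two hydrogens from an amine borane to an imine.

The molecule that gives up the hydrogens is the amine borane, and its skeleton is the single B6-N3 bond. B6 carries H6 and two other hydrogens, and it is drawn with a formal negative charge. N3 carries H3 and two other hydrogens, and it is drawn with a formal positive charge. This molecule holds no carbon atom.

The molecule that takes up the hydrogens is the imine, whose reacting bond is C7-N8, drawn as a double bond. C7 bears two methyl groups and no hydrogen. N8 bears an aryl group and no hydrogen. That aryl group is a phenyl ring with a fluorine atom on the ring carbon next to the one bonded to N8, so the fluorine stands ortho to the nitrogen.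

Now the step itself, read from the drawing. On the boron side, B6-H6 breaks and H6-C7 forms, so H6 crosses from boron to the imine carbon. On the nitrogen side, H3-N3 breaks and H3-N8 forms, so H3 crosses from one nitrogen to the other. C7-N8 drops to a single bond.

The right-hand side of the arrow holds two neutral molecules. In the amine, C7 carries the former H6, the two methyl groups and N8, while N8 carries the former H3, the aryl group and C7. In the other product, B6 and N3 each keep two hydrogens, and the formal charges drawn on these atoms are gone. B6-N3 is drawn as a single bond on both sides of the arrow. The methyl groups, the phenyl ring and its fluorine atom keep all their bonds as drawn, so the two hydrogens are the only atoms that pass from one molecule to the other.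

A bond's progress is the share made of its change in Wiberg bond order from end to end of the path; the energies, electronic, in the gas phase, at B3LYP-D3(BJ)/def2-SVP, count from the complex of the two partners. 18.6 kcal/mol is the barrier, -22.0 kcal/mol the reaction energy. The saddle point has H3-N8 at 1.37 Å (bond order 0.38), H6-C7 at 1.47 Å (bond order 0.37), H3-N3 at 1.22 Å (bond order 0.52) and B6-H6 at 1.36 Å (bond order 0.55). On the mean the four forming and breaking bonds have come 39% of their way at the saddle point; the 53 steps of its class computed alike show a median of 38%, eight of ten between 36% and 41%: this step lies inside that span. Up to a reaction energy of -19.8 kcal/mol, their median, these steps make up the more downhill half, with saddle points at a median of 39%; the other half at 38%: within a point of each other: in this class the two halves do not part; this step is of the more downhill half. Three classes, computed alike and ordered by their median reaction energies, each with that median and, behind it, the median of how far the bonds have come at its saddle points: a Curtius rearrangement, 205 steps: -47.6 kcal/mol, 34%; this step's class, 53 steps: -19.8 kcal/mol, 38%; an azide-tetrazole ring closure, 383 steps: +0.9 kcal/mol, 36%. A next step of this step's class has 3 points to allow for around the class's median: eight of ten or more of its steps keep within that. At the more reliable ωB97M-V/def2-TZVP the median reaction energy for the Curtius rearrangement would be about -56 kcal/mol in place of -47.6 kcal/mol. At ωB97M-V/def2-TZVP the median reaction energy for the azide-tetrazole ring closure would be about -5 kcal/mol in place of +0.9 kcal/mol, so over half of the steps counted for it are downhill, not uphill.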